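`C[CH:6]([C:7](=O)O)[NH:2]/[N:5]=[N:1]\[H]`

A: The bonds to be made are C6-H1 and N2-C7, and the bonds to be broken are N1-H1, N2-N5 and C6-C7, in the step `C[CH:6]([C:7](=O)O)[NH:2]/[N:5]=[N:1]\[H]>>C[CH2:6][NH:2][C:7](=O)O.[N:1]#[N:5]`.

B: Read the skeleton for me. What is attached to what at each end?

A: In the reactant, C6 carries the methyl group, the carboxyl carbon C7 and N2. N2 carries the chain of N5 and N1, with H1 on N1. In the products, C7 is bonded to N2 and the former H1 is bonded to C6, while N1 and N5 leave as a separate molecule with a triple bond between them.

B: So the carboxyl group passes from carbon to nitrogen, and the hydrogen passes from nitrogen to carbon, all in the same step?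

A: Yes, through one saddle point, and at that saddle point the reacting atoms form a ring of six atoms. The saddle point and the minima on both sides were optimised at B3LYP-D3(BJ)/def2-SVP in gas phase. Every other level is a single point on those geometries.

B: Then the open questions are these. How high is the barrier at each level, how far apart are those numbers, and what is the reaction energy at each?

A: Energies are given in electronic energy at B3LYP-D3(BJ)/def2-SVP in the gas phase, unless something else is named, and a barrier is counted from the minimum at the reactant end of the path. I will take the shifts from the geometry's own level before the barriers.

B: Start with the first single point. What does it do to the barrier?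

A: In electronic energy in the gas phase, the change from B3LYP-D3(BJ)/def2-SVP to B3LYP/def2-SVP//B3LYP-D3(BJ)/def2-SVP moves the barrier, counted from the minimum at the reactant end of the path, by 0.1 kcal/mol, which counts as about the same.

B: And the second single point?

A: In electronic energy in the gas phase, the change from B3LYP-D3(BJ)/def2-SVP to M06-2X/def2-TZVP//B3LYP-D3(BJ)/def2-SVP raises the barrier, counted from the minimum at the reactant end of the path, by 2.6 kcal/mol.

B: Which leaves the third.

A: In electronic energy in the gas phase, the change from B3LYP-D3(BJ)/def2-SVP to ωB97M-V/def2-TZVP//B3LYP-D3(BJ)/def2-SVP raises the barrier, counted from the minimum at the reactant end of the path, by 4.4 kcal/mol.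

B: Now the barriers themselves. What stands at the geometry's own level?

A: For this saddle point the calculation has a 58.9 kcal/mol barrier in electronic energy above the minimum at the reactant end of the path at B3LYP-D3(BJ)/def2-SVP in the gas phase.

B: And the other three, in the same order?

A: Next comes a 58.8 kcal/mol barrier in electronic energy above the minimum at the reactant end of the path at B3LYP/def2-SVP//B3LYP-D3(BJ)/def2-SVP in the gas phase. Then comes a 61.5 kcal/mol barrier in electronic energy above the minimum at the reactant end of the path at M06-2X/def2-TZVP//B3LYP-D3(BJ)/def2-SVP in the gas phase. The list closes with a 63.3 kcal/mol barrier in electronic energy above the minimum at the reactant end of the path at ωB97M-V/def2-TZVP//B3LYP-D3(BJ)/def2-SVP in the gas phase.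

B: Now the two ends of the path. What separates the reactant from the products?

A: Starting again from the geometry's own level, the step has a reaction energy in electronic energy between the minima at the two ends of the path at B3LYP-D3(BJ)/def2-SVP in the gas phase that comes to -66.6 kcal/mol. The next entry is a reaction energy in electronic energy between the minima at the two ends of the path at B3LYP/def2-SVP//B3LYP-D3(BJ)/def2-SVP in the gas phase that comes to -68.7 kcal/mol. Then stands a reaction energy in electronic energy between the minima at the two ends of the path at M06-2X/def2-TZVP//B3LYP-D3(BJ)/def2-SVP in the gas phase that comes to -73.8 kcal/mol. The list closes with a reaction energy in electronic energy between the minima at the two ends of the path at ωB97M-V/def2-TZVP//B3LYP-D3(BJ)/def2-SVP in the gas phase that comes to -72.7 kcal/mol.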